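Looking at `C[S:1]Cc1ccoc1.CC(=O)[CH2:6][Br:4]>>CC(=O)[CH2:6][S@+:1](C)Cc1ccoc1.[Br-:4]`, the forecaster reasoned that the carbon between the carbonyl and the bromine would be a better place for a displacement than the carbon of a simple alkyl bromide. As drawn, from left to right, this step is a bimolecular alkylation of a sulfide by an alkyl halide to a sulfonium salt. Partner A is `C[S:1]Cc1ccoc1`, which bears S1, and partner B is `CC(=O)[CH2:6][Br:4]`, which bears Br4 and C6. In partner A, S1 carries a methyl group and a methylene linked to a furan ring. In partner B, C6 stands between the carbonyl carbon and Br4. S1-C6 forms and C6-Br4 breaks.

The forecaster reasoned that the neighbouring carbonyl would spread the charge of a trigonal transition state through its pi system. It reasoned that the carbonyl oxygen would leave the backside approach to C6 open. The sulfur was thought to be soft and polarizable, a good match for that carbon. The forecaster expected a barrier from the complex below that of an unactivated alkyl bromide with a sulfide. The forecaster pictured a stretched carbon-bromine bond and a new sulfur-carbon bond that would still be long. The forecaster argued that a neutral nucleophile forming a cation, with a leaving group becoming an anion, would give a roughly balanced transition state. Both partial bonds should be extended to a similar degree. The forecaster concluded that the transition state would be central.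

The optimised saddle point has a single imaginary frequency of 394i cm-1, and the path runs in one stage. Of the new bond the optimised structures have S1-C6 at 1.83 Å at the product end of the path and S1-C6 at 2.45 Å at the transition state. The forecast of 2.40 Å for S1-C6 came out 0.05 Å too short, which counts as a hit. Of the departing bond they have C6-Br4 at 1.98 Å at the reactant end of the path and C6-Br4 at 2.47 Å at the transition state. The forecast of 2.42 Å for C6-Br4 came out 0.05 Å too short, which counts as a hit. The three reacting atoms span an angle S1-C6-Br4 of 176° at the transition state.

How far have the two bonds come? The charges are IAO charges and the bond orders are of Wiberg's kind, in the IAO basis, at B3LYP-D3(BJ)/ma-def2-SVP (with p functions on hydrogen). The saddle point carries a bond order of 0.39 for S1-C6 at the transition state and a bond order of 0.45 for C6-Br4. S1-C6 stands at 41% of its change in bond order, and C6-Br4 stands at 53% of its change in bond order. On average the two forming and breaking bonds stand at 47% of their change in bond order. The blind forecast that the transition state would be central holds: the transition state is central.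

Charge on the reacting atoms comes next. S1 carries a charge of 0.04 e on S1 at the reactant end of the path and a charge of 0.31 e on S1 at the transition state. C6 carries a charge of -0.30 e on C6 at the reactant end of the path and a charge of -0.22 e on C6 at the transition state. Br4 carries a charge of -0.08 e on Br4 at the reactant end of the path and a charge of -0.54 e on Br4 at the transition state.

What does this reorganisation cost? The level is ωB97M-V/def2-TZVP//B3LYP-D3(BJ)/ma-def2-SVP (with p functions on hydrogen) in a conductor-like polarizable continuum model of acetonitrile and the energies are given in electronic energy, unless something else is named; a barrier is counted from the complex of the two partners; the geometries were optimised in that medium too. The climb divides into the work of distorting each partner and the interaction between them. The 0.8 kcal/mol of electronic energy to distort partner A, the 21.7 kcal/mol of electronic energy to distort partner B and the electronic interaction energy of -16.4 kcal/mol between them add up to the barrier of 6.1 kcal/mol in electronic energy above the separated molecules at B3LYP-D3(BJ)/ma-def2-SVP (with p functions on hydrogen) in a conductor-like polarizable continuum model of acetonitrile. On the orbital side, the gap from the HOMO of partner A to the LUMO of partner B at B3LYP-D3(BJ)/ma-def2-SVP (with p functions on hydrogen), 4.4 eV, is smaller than the gap from the HOMO of partner B to the LUMO of partner A at B3LYP-D3(BJ)/ma-def2-SVP (with p functions on hydrogen), 7.2 eV. For the whole step the calculation has a reaction energy in electronic energy between the minima at the two ends of the path at ωB97M-V/def2-TZVP//B3LYP-D3(BJ)/ma-def2-SVP (with p functions on hydrogen) in a conductor-like polarizable continuum model of acetonitrile that comes to -5.9 kcal/mol. The height of the step comes out as an 18.5 kcal/mol barrier in electronic energy above the complex of the two partners at ωB97M-V/def2-TZVP//B3LYP-D3(BJ)/ma-def2-SVP (with p functions on hydrogen) in a conductor-like polarizable continuum model of acetonitrile. The blind forecast of 16.0 kcal/mol for the barrier in electronic energy above the complex of the two partners at ωB97M-V/def2-TZVP//B3LYP-D3(BJ)/ma-def2-SVP (with p functions on hydrogen) in a conductor-like polarizable continuum model of acetonitrile came out 2.5 kcal/mol too low.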